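`N#Cc1cccc(-c2cccc([C:1]3=[CH:7][C:9](=[O:5])[C:2](=[O:3])[O:4]3)c2)c1`

Reading the drawing from the ring outward, C1 carries a phenyl ring, that ring carries a second phenyl ring at its meta position, and the second ring carries a cyano group, also meta: `N#Cc1cccc(-c2cccc([C:1]3=[CH:7][C:9](=[O:5])[C:2](=[O:3])[O:4]3)c2)c1>>N#Cc1cccc(-c2cccc([C:1]([CH:7]=[C:9]=[O:5])=[O:4])c2)c1.[C-:2]#[O+:3]`. As drawn, from left to right, this step is a loss of carbon monoxide from a furan-2,3-dione to an alpha-oxoketene.

The molecule on the left holds a five-membered ring of four carbons and one oxygen. C1 is bonded to the ring oxygen O4 and, by a double bond, to C7, which bears the one hydrogen of the ring. C7 is joined to C9, a ketone carbon with O5 on it. C9 is joined to C2, a carbonyl carbon with O3 on it, and C2 is also bonded to O4. O3 and O4 on C2 make up a cyclic ester, with O4 on the alkene carbon C1.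

On the right stand two molecules: the open chain `N#Cc1cccc(-c2cccc([C:1](=[O:4])[CH:7]=[C:9]=[O:5])c2)c1` and carbon monoxide, `[C-:2]#[O+:3]`. Two bonds break, O4-C2 and C2-C9, and these are the two bonds that hold C2 in the ring. C2 leaves with O3, and C2-O3, a double bond on the left, is a triple bond on the right, drawn with a negative charge on C2 and a positive charge on O3. Between atoms that are unbonded on the left, the right side has no new bond. O4-C1 rises to a double bond, which makes C1 a ketone carbon next to the phenyl ring. C7-C1 drops to a single bond. C9-C7 rises to a double bond, and C9 on the right carries double bonds to both C7 and O5.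

Both levels are run on one set of geometries, from B3LYP-D3(BJ)/def2-SVP; the energies are electronic, in the gas phase; reaction energies are differences between the separate, relaxed molecules of the two sides. This step's reaction energy reads 21.9 kcal/mol at B3LYP-D3(BJ)/def2-SVP and 13.8 kcal/mol at ωB97M-V/def2-TZVP: a shift of -8.1 kcal/mol. Over 350 counted steps of this class, the median shift is -8.0 kcal/mol and eight of ten fall between -8.7 kcal/mol and -6.3 kcal/mol; this step, one of those counted, lies inside that span. For a further step in this class, the class's rule gives its reaction energy at ωB97M-V/def2-TZVP as the one at B3LYP-D3(BJ)/def2-SVP less 8.0 kcal/mol; the margin is 1.7 kcal/mol (how far the span above reaches from its median); the margin tells how well the one level can stand in for the other in this class, not how accurate either is. For this step the rule yields 21.9 kcal/mol less 8.0 kcal/mol, that is 13.9 kcal/mol; at ωB97M-V/def2-TZVP the calculation gives 13.8 kcal/mol; the difference, 0.1 kcal/mol, is inside the margin.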